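In `[c:8]1(=[O:7])[n:3]([c:5]2c(c(O)c1CCCC)ccc[n:9]2)-[c:1]1[c:10](S[CH3:4])ccc[cH:6]1` (molecule A), a benzene ring is joined through the single bond N3-C1 to a ring nitrogen of a fused system of six-membered rings. That system also carries a butyl group on the ring carbon next to C8, with a hydroxy group beside it. A methylsulfanyl group sits on the benzene ring at C10, and H4 belongs to its methyl. In `O=c1n([c:20](=[O:17])[n:16]([c:22]2[n:11]c[nH]c12)-[c:21]1[cH:19]cc[cH:12][c:14]1[S:15][CH3:18])Cc1ccccc1` (molecule B), a benzene ring with a methylsulfanyl group at C14 is joined through N16-C21 to a six-membered ring fused to a five-membered ring, and a benzyl group sits on the ring nitrogen next to C20.

A neural network potential named OrbMol v2 supplied the energies and geometries. Next to the axis of molecule A, C10 bears a sulfur substituent, C6 bears a hydrogen, C5 belongs to a fused ring and C8 bears a carbonyl oxygen. Around N16-C21 of molecule B, C20 bears a carbonyl oxygen, C22 belongs to a fused ring, C19 bears a hydrogen and C14 bears a sulfur substituent. The neighbours of the axis are therefore of the same kinds in the pair, and each fused carbon carries a ring nitrogen, N9 on C5 and N11 on C22. The difference at the moving part lies in the fused ring itself, six-membered at C5 and five-membered at C22.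

The step, each time, is a rotation about the bond between two aromatic rings, through the flat form. The rings meet along a pair of edges, and the contacts can be read edge by edge. In the flat form of molecule A C5 lines up with C6, and C8 with C10. The twist about N3-C1 of molecule A is about 90° at the outset, 11° at the top and about 85° at the finish, and at the top the torsion angle C5-N3-C1-C10 of molecule A comes to 177°. Where C5 of molecule A passes C6, N9···H6 closes to 2.21 Å at the top, and at the top, where C8 of molecule A meets C10, O7···H4 is down to 2.37 Å. N3-C1 of molecule A stays at 1.44 Å throughout, and at the outset the angle N3-C1-C10 of molecule A is 121°, at the top 127°, at the finish 120°.

The second case runs along the same lines. Going through the plane brings C22 of molecule B past C19 and C20 past C14. The twist of one ring against the other of molecule B moves from about 85° through 16° at the top to about 85°, and at the top the dihedral angle C22-N16-C21-C14 of molecule B comes to 166°. At the top, where C22 of molecule B meets C19, N11···H19 is down to 2.19 Å, and on the edge where C20 of molecule B faces C14, the closest contact at the top is O17···S15 at 2.54 Å. The angle N16-C21-C14 of molecule B reads 129° at the top, against 120° at the outset and 118° at the finish. The group joined through S15-C14 of molecule B turns as well, and the torsion angle C18-S15-C14-C12 of molecule B measures -19° at the top.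

Values are gas-phase electronic energy, counted from the starting minimum. The first path requires a climb of 32.3 kcal/mol to the saddle point for molecule A. Each barrier comes from one starting conformer only. The end of molecule A lies 1.6 kcal/mol above the start, which leaves a return barrier of molecule A of 30.7 kcal/mol. The second path takes a barrier of 27.2 kcal/mol for molecule B, and end minus start of molecule B comes to 0.2 kcal/mol, and the two count as level. The potential was fitted to ωB97M-V/def2-TZVPD. All the energies above come from that single treatment. A single saddle point was computed for each molecule, and others may exist. Set side by side, the paths follow one motion through differently built fused systems. Molecule A has the higher barrier, 5.1 kcal/mol above that of molecule B. The butyl and hydroxy groups of the first and the benzyl group of the second stand away from N3-C1 and N16-C21. These molecules differ in more than the groups next to the axis.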